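What sits on the reacting atoms? In the reactant `C/[C:5]([C:4]#N)=[C:9](\C)[CH:8]=O`, C5 and C9 are the two carbons of a double bond, and each carries a methyl group. C5 also holds the cyano carbon C4. C9 also holds the formyl carbon C8, which bears one hydrogen and the carbonyl oxygen. The products are `C[C:5]#[C:9]C` and `N#[C:4][CH:8]=O`.

Which bonds have to change? C5-C4 breaks and C9-C8 breaks, so both groups are lost from the alkene carbons. C8-C4 forms, which joins the cyano carbon to the formyl carbon in the second product. C9-C5 is drawn double in the reactant and triple in the product. The four reacting atoms C5, C4, C8 and C9 form a ring of four at the saddle point.

What would one expect from the structures alone? The forecaster reasoned that a rearrangement through four centres should be electronically disfavoured, so the barrier should be of the size of a carbon-carbon single bond strength. It thought the methyl groups would only help the emerging alkyne a little. The forecaster pictured C4 as nucleophilic and C8 as electrophilic, so that the new bond could begin to form while the old one at C8 was not entirely loosened. It reasoned that C8 would nevertheless have to pyramidalise and that its bond to C9 would have to weaken substantially for the cyano carbon to approach. The forecaster pictured the forming bond as still rather long and the breaking bond at C8 as clearly stretched. It concluded that the breaking of C9-C8 would be further along than the forming of C8-C4.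

How long are the three bonds at the saddle point? The calculation gives 1.77 Å for C8-C4 and 1.64 Å for C9-C8 and 2.15 Å for C5-C4 at the transition state. On the forming bond: the forecast of 2.05 Å for C8-C4 was 0.28 Å too long. On the breaking bond at the formyl carbon: the forecast of 2.00 Å for C9-C8 was 0.36 Å too long.

How far has each bond come? For what follows, charges are IAO charges and bond orders are Wiberg bond orders in the IAO basis, at B3LYP-D3(BJ)/def2-SVP on the data set's geometries. On the cyano side, C5-C4 has made 78% of its change in bond order at the transition state. At the formyl carbon, C8-C4 has made 60% of its change in bond order, and C9-C8 has made 28% of its change in bond order. On these two bonds at C8: the blind forecast that C9-C8 would be further along than C8-C4 at the transition state does not hold: at the transition state, C9-C8 is less advanced than C8-C4. The two breaking bonds differ, because the bond order of C9-C8 at the transition state, 0.71, is larger than that of C5-C4, 0.24. The alkene bond shows a C9-C5 bond order of 2.05 at the transition state.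

Which side does the saddle point look like? The calculation finds that on average the three forming and breaking bonds stand at 55% of their change in bond order, and the transition state is central. The unevenness among the bonds is expressed by a synchronicity of 0.76 at the transition state.

How high is the barrier? Here energies are given in electronic energy at B3LYP-D3/TZVP in the gas phase, unless something else is named, and a barrier is counted from the reactant as the data set optimised it on its own. The RGD1 data set reports no path followed from this saddle point at a DFT level; it assigned the saddle point to this reaction with a trained classifier; the energies, at B3LYP-D3/TZVP, are the set's own, and the bond orders and charges are ours, at B3LYP-D3(BJ)/def2-SVP on the set's geometries. The calculation gives a barrier in electronic energy at B3LYP-D3/TZVP in the gas phase (above the reactant as the data set optimised it on its own) that comes to 90.1 kcal/mol. On the height: the blind forecast of 68.0 kcal/mol for the barrier in electronic energy at B3LYP-D3/TZVP in the gas phase (above the reactant as the data set optimised it on its own) was 22.1 kcal/mol too low.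

How do the two sides compare? The calculation gives a 47.5 kcal/mol reaction energy in electronic energy at B3LYP-D3/TZVP in the gas phase (between the molecules of the two sides, each as the data set optimised it on its own). For the way back, the addition of the second product to the alkyne, it gives a 42.6 kcal/mol reverse barrier in electronic energy at B3LYP-D3/TZVP in the gas phase (above the separate products, each as the data set optimised it on its own).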